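Trust the drawing and nothing else, to begin with: `N#Cc1ccc(/[CH:1]=[CH:2]/[CH2:6][B:3]2OCCO2)cc1>>N#Cc1ccc([C@@H:1]([CH:2]=[CH2:6])[B:3]2OCCO2)cc1`. On the left, C1 carries a hydrogen and a benzene ring with a cyano group at the opposite position, and C1 is double-bonded to C2. C2 carries a hydrogen and is joined to C6, a methylene carbon. C6 holds B3, and B3 sits in a ring, bound to two oxygen atoms of that ring. On the right, the same boron ring stands on C1, the benzene ring has stayed on C1, and C2 and C6 make up a vinyl group with C6 at its open end. Read off the two sides, B3-C1 forms and B3-C6 breaks. C6-C2 rises to a double bond and C2-C1 drops to a single bond. As drawn, from left to right, this step is a 1,3-borotropic shift of an allylboron compound. On the left, C1 and C6 are joined only through C2, and B3 is bound to neither C1 nor C2. That is all the drawing gives. It fixes the two ends and says nothing of the path between them.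

From here on numbers are needed, and each needs its terms. For the energies, unless something else is named, an energy here is an electronic energy at B3LYP-D3(BJ)/def2-SVP in the gas phase, and a barrier is counted from the minimum at the reactant end of the path. For the bonds, by bond order is meant the Wiberg bond order in the IAO basis, by charge the IAO charge.

A sceptic's first demand is a location. Where does the transition state lie? The transition state lies at 51% of the stretch of the path in which the bonds change. Is that position central, or does it stand toward one end? Judged by how far the bond changes have come, the transition state is central.

Now look at B3 and its two contacts, with C1 and with C6. What are the lengths and orders of B3-C1 and B3-C6 at the midpoint of the stretch? At 50% of the stretch of the path in which the bonds change the electronic energy at B3LYP-D3(BJ)/def2-SVP in the gas phase is 41.8 kcal/mol above the minimum at the reactant end of the path, with B3-C1 at 1.86 Å (bond order 0.46), B3-C6 at 1.91 Å (0.44).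

How high is the barrier? The climb comes out as a barrier of 41.8 kcal/mol in electronic energy above the minimum at the reactant end of the path at B3LYP-D3(BJ)/def2-SVP in the gas phase. Beside it stands a barrier of 40.4 kcal/mol in electronic energy above the minimum at the reactant end of the path at ωB97M-V/def2-TZVP//B3LYP-D3(BJ)/def2-SVP in the gas phase. The path has a single stage.

The doubt that remains concerns B3-C6, the bond that has to break. Does any bond order remain in it close to the end of the stretch? At 99% of the stretch of the path in which the bonds change the electronic energy at B3LYP-D3(BJ)/def2-SVP in the gas phase is 21.0 kcal/mol above the minimum at the reactant end of the path, with B3-C1 at 1.57 Å (bond order 0.87), B3-C6 at 2.57 Å (0.07). At 99% of that stretch the path is not yet at its end: the energy there lies 14.7 kcal/mol above the minimum at the product end of the path. The calculation gives a reaction energy in electronic energy between the minima at the two ends of the path at B3LYP-D3(BJ)/def2-SVP in the gas phase that comes to 6.3 kcal/mol.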